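The step as drawn is `Br[C:2]#[N+:1][O-:6].CCOC(=O)[C:9]#[CH:4]>>CCOC(=O)[c:9]1[o:6][n:1][c:2](Br)[cH:4]1`. In `Br[C:2]#[N+:1][O-:6]` the bromine atom sits on C2, and C2 is joined by a triple bond to N1, which carries O6; N1 has a formal positive charge and O6 a formal negative one. In `CCOC(=O)[C:9]#[CH:4]` the triple bond runs between C9 and C4: C9 bears the ethyl ester group, and C4 bears a hydrogen atom. In the product `CCOC(=O)[c:9]1[o:6][n:1][c:2](Br)[cH:4]1` a five-membered ring of O6, N1, C2, C4 and C9 has closed, with the bromine atom on C2 and the ester group on C9. Two new bonds form, C2-C4 and O6-C9. The step drawn here, read from left to right, is a 1,3-dipolar cycloaddition of a nitrile oxide to an alkyne.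

The saddle point of this step and the minima on both sides were optimised at B3LYP-D3(BJ)/def2-SVP in the gas phase. Every other level discussed in this case is a single point on those geometries. Two questions are open. How far does the barrier differ from one level to the next, and how high does it stand at each? A third concerns the other end of the path: what reaction energy does each level assign to the step? What follows is electronic energy at B3LYP-D3(BJ)/def2-SVP in the gas phase, with each barrier counted from the separated molecules, wherever nothing else is named.

Begin with the dispersion term. At B3LYP-D3(BJ)/def2-SVP, in electronic energy, the D3(BJ) dispersion term lowers the barrier, counted from the separated molecules, by 5.3 kcal/mol. A change of basis set comes next: in electronic energy in the gas phase, the change from B3LYP-D3(BJ)/def2-SVP to B3LYP-D3(BJ)/def2-TZVP//B3LYP-D3(BJ)/def2-SVP raises the barrier, counted from the separated molecules, by 1.9 kcal/mol. The following single point uses another basis set and leaves the dispersion term out: in electronic energy in the gas phase, the change from B3LYP-D3(BJ)/def2-SVP to B3LYP/6-31G(d)//B3LYP-D3(BJ)/def2-SVP raises the barrier, counted from the separated molecules, by 3.0 kcal/mol. Two other functionals remain. For the first of them, in electronic energy in the gas phase, the change from B3LYP-D3(BJ)/def2-SVP to M06-2X/6-31G(d)//B3LYP-D3(BJ)/def2-SVP raises the barrier, counted from the separated molecules, by 3.7 kcal/mol. For the second, in electronic energy in the gas phase, the change from B3LYP-D3(BJ)/def2-SVP to ωB97M-V/def2-TZVP//B3LYP-D3(BJ)/def2-SVP raises the barrier, counted from the separated molecules, by 4.8 kcal/mol.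

Now the barriers themselves, in the same order of levels. The starting point is a 5.4 kcal/mol barrier in electronic energy above the separated molecules at B3LYP-D3(BJ)/def2-SVP in the gas phase. With the dispersion term left out, the step has a 10.7 kcal/mol barrier in electronic energy above the separated molecules at B3LYP/def2-SVP//B3LYP-D3(BJ)/def2-SVP in the gas phase. The change of basis set brings a 7.3 kcal/mol barrier in electronic energy above the separated molecules at B3LYP-D3(BJ)/def2-TZVP//B3LYP-D3(BJ)/def2-SVP in the gas phase. The sequence goes on with an 8.4 kcal/mol barrier in electronic energy above the separated molecules at B3LYP/6-31G(d)//B3LYP-D3(BJ)/def2-SVP in the gas phase. Next stands a 9.1 kcal/mol barrier in electronic energy above the separated molecules at M06-2X/6-31G(d)//B3LYP-D3(BJ)/def2-SVP in the gas phase. The last of the six is a 10.2 kcal/mol barrier in electronic energy above the separated molecules at ωB97M-V/def2-TZVP//B3LYP-D3(BJ)/def2-SVP in the gas phase.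

The reaction energies take the same six levels in the same order, from the two separate reactants to the separate product. The level of the optimisation assigns the step a reaction energy that comes to -90.7 kcal/mol in electronic energy between the separate, relaxed molecules of the two sides at B3LYP-D3(BJ)/def2-SVP in the gas phase. With the dispersion term left out, the calculation has a reaction energy that comes to -85.7 kcal/mol in electronic energy between the separate, relaxed molecules of the two sides at B3LYP/def2-SVP//B3LYP-D3(BJ)/def2-SVP in the gas phase. The change of basis set brings a reaction energy that comes to -86.1 kcal/mol in electronic energy between the separate, relaxed molecules of the two sides at B3LYP-D3(BJ)/def2-TZVP//B3LYP-D3(BJ)/def2-SVP in the gas phase. Then comes a reaction energy that comes to -91.5 kcal/mol in electronic energy between the separate, relaxed molecules of the two sides at B3LYP/6-31G(d)//B3LYP-D3(BJ)/def2-SVP in the gas phase. Next stands a reaction energy that comes to -99.7 kcal/mol in electronic energy between the separate, relaxed molecules of the two sides at M06-2X/6-31G(d)//B3LYP-D3(BJ)/def2-SVP in the gas phase. The last entry is a reaction energy that comes to -94.7 kcal/mol in electronic energy between the separate, relaxed molecules of the two sides at ωB97M-V/def2-TZVP//B3LYP-D3(BJ)/def2-SVP in the gas phase.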